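`COCC[S:3]C.C1CC1[CH2:8][Br:4]`

Start with what you can read off the drawing. S3 is a neutral sulfur that carries a methyl group and a methoxyethyl chain, and the chain's oxygen stands two carbons away from S3. C8 is a methylene carbon that carries Br4 and a cyclopropyl ring. Here is the reaction as drawn: `COCC[S:3]C.C1CC1[CH2:8][Br:4]>>COCC[S@@+:3](C)[CH2:8]C1CC1.[Br-:4]`. As drawn, from left to right, this step is a bimolecular alkylation of a sulfide by an alkyl halide to a sulfonium salt. Which bonds change? S3-C8 forms and C8-Br4 breaks. S3 holds two carbons on the left of the arrow and three on the right, where it bears a formal positive charge, and Br4 ends up as a bromide anion.

What should you expect from these structures alone? The forecaster pictured one stage, with a single transition state and no intermediate. It reasoned that C8-Br4 would stretch ahead of S3-C8, since bromide should be a good leaving group and the neutral sulfur a relatively weak nucleophile. The forecaster concluded that the transition state would be late, because charge should separate continuously on the way from neutral partners to an ion pair. It expected a barrier in the usual range for a sulfide and a primary bromide in a polar medium, moderated by some assistance from the cyclopropyl ring.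

Now you can walk along the path with the calculation. What follows is electronic energy at B3LYP-D3(BJ)/ma-def2-SVP (with p functions on hydrogen) in a conductor-like polarizable continuum model of acetonitrile wherever nothing else is named, with each barrier counted from the complex of the two partners; the geometries were optimised in that medium too. By bond order is meant the Wiberg bond order in the IAO basis, by charge the IAO charge. Put your eye on S3-C8 and C8-Br4: at 3% of the stretch of the path in which the bonds change the electronic energy at B3LYP-D3(BJ)/ma-def2-SVP (with p functions on hydrogen) in a conductor-like polarizable continuum model of acetonitrile is 4.1 kcal/mol above the complex of the two partners, with S3-C8 at 3.15 Å (bond order 0.03), C8-Br4 at 2.15 Å (0.84).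

Where does the transition state lie? The transition state lies at 46% of the stretch of the path in which the bonds change. The blind forecast that the transition state would be late does not hold: the two forming and breaking bonds have made 45% of their change in bond order at the transition state, on average: by that measure (under 40% early, over 60% late) it is central; where it lies on the way, in per cent of the stretch, is another measure.

How high is the climb to it? The calculation gives an 18.2 kcal/mol barrier in electronic energy above the complex of the two partners at ωB97M-V/def2-TZVP//B3LYP-D3(BJ)/ma-def2-SVP (with p functions on hydrogen) in a conductor-like polarizable continuum model of acetonitrile. Right beside it stands an 11.7 kcal/mol barrier in electronic energy above the complex of the two partners at B3LYP-D3(BJ)/ma-def2-SVP (with p functions on hydrogen) in a conductor-like polarizable continuum model of acetonitrile. The blind forecast of 20.0 kcal/mol for the barrier in electronic energy above the complex of the two partners at B3LYP-D3(BJ)/ma-def2-SVP (with p functions on hydrogen) in a conductor-like polarizable continuum model of acetonitrile lies 8.3 kcal/mol over the calculated value.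

Do the two bonds change together or one after the other? C8-Br4 is half changed at 38% of the stretch of the path in which the bonds change, and S3-C8 is half changed at 63% of that stretch. At the transition state, S3-C8 is less advanced than C8-Br4. Concerning the sequence, the blind forecast that C8-Br4 would change before S3-C8 along the path has the numbers leaning in its favour: they put C8-Br4 ahead, though not by enough on every measure for a firm call. The forecast that the path would run in one stage holds: the path runs in one stage.

Now return to C8 and its two neighbours, S3 and Br4: at 77% of the stretch of the path in which the bonds change the electronic energy at B3LYP-D3(BJ)/ma-def2-SVP (with p functions on hydrogen) in a conductor-like polarizable continuum model of acetonitrile is 6.6 kcal/mol above the complex of the two partners, with S3-C8 at 2.28 Å (bond order 0.65), C8-Br4 at 2.98 Å (0.10). At 77% of that stretch the path is not yet at its end: the energy there lies 17.6 kcal/mol above the minimum at the product end of the path. Over the whole path, the calculation finds a reaction energy in electronic energy between the minima at the two ends of the path at B3LYP-D3(BJ)/ma-def2-SVP (with p functions on hydrogen) in a conductor-like polarizable continuum model of acetonitrile that comes to -11.0 kcal/mol.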